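`N[C:3](=O)[OH:1].C[CH:6]=[CH2:2]`

The bonds to be made and broken all lie among C2, C3, C6 and O1: which are they in `N[C:3](=O)[OH:1].C[CH:6]=[CH2:2]>>C[CH:6]([OH:1])[CH2:2][C:3](N)=O`? The class of this step gathers steps that start from two molecules, drawn from a public data set and recomputed alike, in each of which, as here, a carbon-carbon bond forms, a carbon-oxygen bond forms, a carbon-oxygen bond breaks and a carbon-carbon double bond becomes a single bond. In the steps of one class the same bonds change and the same ones share an atom; the members have at most 10 non-hydrogen atoms.

What are the two molecules? `N[C:3](=O)[OH:1]` is carbamic acid: C3 is a carbonyl carbon that bears an amino group and the hydroxyl oxygen O1. `C[CH:6]=[CH2:2]` is propene: C6 bears a methyl group and one hydrogen, and its double bond runs to the methylene end C2.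

Which bonds change between these atoms? Two bonds form. C2-C3 joins the methylene end of propene to the carbonyl carbon, and C6-O1 joins the hydroxyl oxygen to the inner alkene carbon. C3-O1 breaks. C6-C2 drops to a single bond. At the saddle point the reacting atoms C2, C3, O1 and C6 form a ring of four atoms.

What is new in the product? In `C[CH:6]([OH:1])[CH2:2][C:3](N)=O`, C6 bears a hydroxyl group, C2 is a methylene link between C6 and C3, and C3 is the carbonyl carbon of a primary amide.

The geometries come from B3LYP-D3(BJ)/def2-SVP; the barriers, electronic energies in the gas phase, count from the separated molecules. 64.3 kcal/mol at M06-2X/def2-TZVP, 61.5 kcal/mol at ωB97M-V/def2-TZVP: this step's barrier moves by -2.8 kcal/mol between the two. For that change the class's median is -2.8 kcal/mol over 179 steps computed alike; eight of ten lie between -4.1 kcal/mol and -1.7 kcal/mol; this step lies inside that span. For a next step of this class computed alike, add the class's median to its barrier at M06-2X/def2-TZVP and allow 1.3 kcal/mol either way for the barrier at ωB97M-V/def2-TZVP: of the steps counted, eight of ten or more bear that out. Left as it stands, this step's 64.3 kcal/mol at M06-2X/def2-TZVP lies 2.8 kcal/mol from its barrier at ωB97M-V/def2-TZVP; once the median is added the distance is 0.0 kcal/mol (the sum: 61.5 kcal/mol): within the allowance. This step is itself among the 179 steps counted.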